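`c1ccc(OCC[NH:4][C@H:5]2[CH2:2][O:8][C@H:1]([c:6]3ccccc3)[CH2:7][O:3]2)cc1`

Three rings here: two benzene rings and one central six-membered ring holding two oxygens, with no fusion anywhere, only single-bond links between them. One benzene ring sits directly on C1 of the central ring, attached through C6. The other reaches C5 by a tether: N4 on C5, then a two-carbon chain, then an ether oxygen, then the benzene ring. Here is the whole thing: `c1ccc(OCC[NH:4][C@H:5]2[CH2:2][O:8][C@H:1]([c:6]3ccccc3)[CH2:7][O:3]2)cc1`.

OrbMol v2 (a neural network potential) gave energies and coordinates.

The moving part is the central ring, C5-C2-O8-C1-C7-O3. Walking around it, O8 and O3 face each other across the ring, and C5 and C1 do too. C2 and C7 are plain methylene carbons with nothing attached but hydrogens. C5 is the busy one, carrying both O3 and N4, and C1 carries O8 and the phenyl group. Both are stereocentres, and each keeps its hydrogen. Every bond stays in place throughout, and the drawing stays the same from start to end. The tether and the phenyl group just ride along at opposite ends of the folding ring.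

What happens here is a 1,4-dioxane ring moving out of its chair.

My questions before reading on. Do N4 and C6 start axial or equatorial? Which shape does the ring reach at the far end? Does the total pucker change along the way? How much energy does the trip cost, and how far up does the end form sit?

In the chair, N4 on C5 is equatorial and C6 on C1 is equatorial. The two minima are a chair and a boat-like form. The total pucker of the ring goes from 0.57 Å in the chair to 0.59 Å at the transition state and to 0.71 Å in the boat-like form.

The potential approximates ωB97M-V in def2-TZVPD.

On to the energies, then.

Gas-phase electronic energy is meant, counted from the starting minimum, where nothing else is named.

The path crosses a saddle point 9.6 kcal/mol above the start in electronic energy and carries a barrier of 9.8 kcal/mol in free energy at 298 K, low modes treated after Grimme.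

The path was traced from a single initial conformer.

Counted from the start, the final form is 7.1 kcal/mol higher in electronic energy. From the far end, the boat-like form faces a barrier of 2.5 kcal/mol in electronic energy for the way back. The free energy of the step at 298 K comes to 7.4 kcal/mol.

Other ways out of this chair, and the other chair, were not computed.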